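Here is today's case, so read it slowly: `c1ccc(c(c1)OC)Sc1cc(C)c(cc1Cl)/[CH:2]=[CH:8]/C(N1CCC(CC1)C(=O)O)=O.[CH:5]1C[CH:1]=[CH:7][CH:4]=1>>O(c1c(Sc2cc(c([C@@H:2]3[C@H:8]([C@H:5]4C[C@@H:1]3[CH:7]=[CH:4]4)C(N3CCC(C(=O)O)CC3)=O)cc2Cl)C)cccc1)C`. Read left to right, the step is a Diels-Alder reaction.

The forecaster thought that C2-C1 and C8-C5 would form in a single step, with the cyclopentadiene as the diene and the trans alkene of the substrate as the dienophile. Look at the drawing with that in mind: C2 carries the aryl ring, C8 carries the amide carbonyl, and C1 and C5 are the two ends of the diene.

How high should the barrier be? The forecaster reasoned that the amide carbonyl would activate the alkene only modestly, because the nitrogen lone pair would donate into that carbonyl. It reasoned that the aryl ring would lose part of its conjugation with the alkene at the transition state. It also expected the ortho methyl group to twist that ring, and it thought the sulfur on the ring would donate electrons. The forecaster concluded that these factors would raise the barrier above that of a simple acrylamide.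

What pulls the other way? The forecaster argued that the cyclopentadiene would be a reactive, pre-organised diene, and it thought that contact between the two partners would lower the energy of the transition state.

And the two new bonds? The forecaster reasoned that C2 would carry the larger coefficient in the lowest empty orbital of the dienophile, so it expected C2-C1 to be the shorter forming bond. It also thought that the aryl ring would hinder approach at C2 and stabilise developing character there, which would moderate the gap between the two bonds.

Now turn to the calculation. Barriers count from the isolated molecules, as gas-phase electronic energy. The neural network potential OrbMol v2 produced the geometries and energies. The potential approximates ωB97M-V/def2-TZVPD. Energies and geometries both carry a correction from a small network taught on related steps at the potential's target DFT level.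

So how high is the barrier? The calculation arrives at a barrier that comes to 11.4 kcal/mol. The blind forecast of 15.0 kcal/mol for the barrier lies 3.6 kcal/mol over the calculated value. For the step as a whole you have a reaction energy of -29.3 kcal/mol between the separate, relaxed molecules of both sides. The barrier belongs to a single starting conformer.

Next, the bonds. GFN2-xTB yielded the Wiberg bond orders and the charges. The saddle point has C2-C1 with a bond order of 0.32 at the saddle and C8-C5 with a bond order of 0.32. The alkene bond appears there as C2-C8 with a bond order of 1.43. Inside the ring of the cyclopentadiene you read C1-C7 with a bond order of 1.45, C7-C4 with a bond order of 1.41 and C4-C5 with a bond order of 1.46.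

What about charge between the two molecules? The cyclopentadiene has given up electron density at the saddle point, and the substrate has taken up electron density at the transition state.

For scale, take the product, which has C2-C1 at 1.57 Å at the product end and C8-C5 measuring 1.57 Å at the path's end.

Back at the saddle point, you find a C2-C1 length of 2.19 Å in the transition state. The guess of 2.16 Å for C2-C1 is 0.03 Å shorter than the calculated value. Now the other forming bond: the same picture has C8-C5 of length 2.22 Å in the transition structure. The forecast of 2.33 Å for C8-C5 is 0.11 Å longer than the calculated value. The carbonyl group on the alkene lies away from the diene (exo), and the other approach is not told here.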